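Read the groups at the reacting atoms off this drawing with me: `CC(=O)OC[C@@]1(C)CC/[C:6](=[O+:3]/[O-:8])[CH2:9]C1>>CC(=O)OC[C@@]1(C)CC[C:6]([O:3][OH:8])=[CH:9]C1`. The step drawn here, read from left to right, is a 1,4-shift of a hydrogen from the syn alkyl group of a carbonyl oxide to its end oxygen.

What do you see on the left? The molecule is built on a ring of six carbons. One ring carbon bears a methyl group and an acetoxymethyl group, which holds the ester. Opposite that carbon stands C6, which is double-bonded to O3, and O3 is bonded to O8. O3 carries the formal plus charge and O8 the formal minus charge. What are the neighbours of C6? Both are ring methylene groups, and one of them is C9, which holds H9 and one further hydrogen.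

And on the right? The product is a neutral cyclohexene, a vinyl hydroperoxide, with the hydroperoxy group on C6 and with the formal charges gone. Which bond is new? H9-O8 forms, as H9 passes from C9 to O8. Which bond is gone? H9-C9 breaks, and C9 now bears a single hydrogen. Look next at the carbon framework and the oxygen on C6: C9-C6 rises to a double bond, and C6-O3 drops to a single bond.

Electronic energies in the gas phase are used throughout; both levels are run on one set of geometries, from B3LYP-D3(BJ)/def2-SVP; a reaction energy is the difference between the reactant and the product, each at its lowest located minimum. At M06-2X/def2-TZVP this step's reaction energy is -21.4 kcal/mol; at ωB97M-V/def2-TZVP it is -19.2 kcal/mol; that is a shift of +2.2 kcal/mol. In this class, with 62 steps counted, the same change of level shifts the reaction energy by +1.7 kcal/mol in the median, by +1.3 kcal/mol to +2.2 kcal/mol in eight of ten; this step is among those counted and lies at the upper end of that span. For a further step in this class, add 1.7 kcal/mol to its reaction energy at M06-2X/def2-TZVP to estimate the one at ωB97M-V/def2-TZVP, with a margin of 0.5 kcal/mol, that span's farthest reach from its median; that margin is on the change of level alone. Applied to this step, the rule turns -21.4 kcal/mol into -19.7 kcal/mol (plus 1.7 kcal/mol), where ωB97M-V/def2-TZVP gives -19.2 kcal/mol; the two values lie 0.5 kcal/mol apart, inside the margin.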